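The forecaster could see the drawn structures, the bonds that change, the level and the medium, and it could see no number from the calculation. The reaction as it was drawn: `CC(C)(C)O[C@:3](Oc1ccccc1)([N@@H+:6](C1CCC1)[C@H](NC(=O)[C@@H]1Cc2ccccc2CN1)C(=O)O)[O-:10].c1c[c:5](=[O:2])[nH:1]cc1>>C1c2ccccc2C[C@@H](C(=O)N[C@@H]([N:6]([C@@:3](OC(C)(C)C)([OH:10])Oc2ccccc2)C2CCC2)C(O)=O)N1.[c:5]1([n:1]cccc1)[OH:2]`.

In the substrate, C3 carries O10 with a negative charge and N6 with a positive charge, along with a tert-butoxy group and a phenoxy group. N6 also carries H6 and a cyclobutyl ring. In the pyridone, H1 sits on N1 and O2 is doubly bonded to C5. In the products, O10 carries the former H1, N6 is neutral, and O2 carries the former H6 on a ring whose N1 has lost its hydrogen. Two bonds form, O10-H1 and H6-O2, and two break, N6-H6 and N1-H1.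

In kind, the step is a proton relay by way of 2-pyridone that turns a zwitterionic tetrahedral adduct into the neutral one.

The forecaster pictured the pyridone as a shuttle bridging the substrate. It reasoned that N1 should give H1 to O10 and that O2 should take H6 from N6. The forecaster judged the charge-separated reactant to be a high-lying structure. It expected that neutralising the oxyanion and the ammonium centre would release much energy. The forecaster thought that N6 should be a strong acid and that the oxyanion should be a strong base. It assumed that both contacts between the partners should be short and strong in the reactant. It reasoned that the barrier should be essentially the cost of compressing those two contacts and moving two light atoms. For the lengths, the forecaster thought the reactant would have H1 stretched toward O10. It argued that H1 should sit near the middle of its transfer and somewhat closer to N1.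

Now for the calculation. Both geometries and energies were computed with a neural network potential, OrbMol v2. The zero is the minimum at the start of the path, with gas-phase electronic energy, unless noted; at the start of the path the molecules form one complex.

The step carries a -1.2 kcal/mol reaction energy, between the two end minima, the products staying together as one complex. At this level and from this zero, the step releases less energy than the forecaster expected. The climb comes out as a 6.6 kcal/mol barrier. The blind forecast of 3.0 kcal/mol for the barrier lies 3.6 kcal/mol under the calculated value. The path was followed from a single initial conformer.

Now the bonds. GFN2-xTB gave the bond orders, of Wiberg's kind.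

On the side of H6, the computation shows N6-H6 measuring 1.05 Å at the start of the path, then an N6-H6 distance of 1.11 Å at the transition state. The same bond carries an N6-H6 bond order of 0.67. Turning to O2, the optimised structure shows H6-O2 at 1.46 Å at the transition state and an H6-O2 bond order of 0.21. Next comes an H6-O2 distance of 1.00 Å at the path's product end. The bonds beside the two protons carry a C3-O10 bond order of 1.14 at the transition state and an O2-C5 bond order of 1.37.

H1 is the other proton. O10 holds it with O10-H1 measuring 1.14 Å at the saddle point. The guess of 1.30 Å for O10-H1 is 0.16 Å longer than the calculated value. The bond carries an O10-H1 bond order of 0.52, and next comes an O10-H1 distance of 1.00 Å at the end of the path.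

On the ring nitrogen, the bond to H1 carries an N1-H1 bond order of 0.34 in the transition structure. For the same bond the calculation shows N1-H1 of length 1.04 Å at the reactant end of the path, then an N1-H1 distance of 1.37 Å in the transition structure. The forecast of 1.20 Å for N1-H1 is 0.17 Å shorter than the calculated value. The potential imitates ωB97M-V/def2-TZVPD. The energy of the saddle point was lowered by three tenths of a kcal/mol, to match DFT on related steps.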